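Look at what sits on the reacting atoms in `Brc1cc[n:5][c:3]([N:1]=[N+:8]=[N-:4])c1`. C3 is a pyridine ring carbon, and it carries the azide group through N1. On one side of C3 stands the ring nitrogen N5, which has no substituent; on the other side stands a ring carbon bearing hydrogen. The azide chain runs N1, N8, N4, with the formal plus charge on N8 and the formal minus charge on the end atom N4. The bromine sits on the next ring carbon along from that hydrogen-bearing carbon, para to N5, so it is bonded to neither of the atoms that join up. The remaining ring carbons carry hydrogen.

The two atoms that meet are the ring nitrogen and the end of the azide chain. N5-N4 forms in this step, and that is the one new bond; no bond breaks. As drawn, C3-N1 gains double-bond character. Nothing leaves and nothing is added, so reactant and product hold the same atoms.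

The product is `Brc1cc[n:5]2[n:4][n:8][n:1][c:3]2c1`. Its new ring has five members, four nitrogens and one carbon, and it shares one edge with the old six-membered ring. The two atoms on that shared edge are the old ring nitrogen and the carbon that carried the azide group. The azide is gone as a separate group: its three nitrogens are now all ring atoms, and the drawn product has no formal charges. The bromine stays on its own carbon in the six-membered ring, with the same hydrogen-bearing carbon between it and the fusion carbon.

A card of this reaction's class is counted over 57 reactions that we have computed ourselves, each with a path that joins its two ends; each is, as drawn, an azide-tetrazole ring closure; all of them start from a 2-azidopyridine with a group at position 4. A barrier counts from the minimum at the reactant end of the path; all energies are electronic, at ωB97M-V/def2-TZVP//B3LYP-D3(BJ)/def2-SVP in the gas phase. Eight of ten barriers of the card lie between 19.7 kcal/mol and 20.4 kcal/mol; the median is 20.1 kcal/mol. As an estimate for a member left out, the median of the others has a mean absolute error of 0.2 kcal/mol; for 100% of the members it lies within two kcal/mol. Made without this reaction, the estimate is 20.1 kcal/mol. Calculated, the barrier is 20.5 kcal/mol. That lies at the upper edge of the span of the card's middle eight tenths. The estimate missed by 0.4 kcal/mol, too low; that is about as large as the card's mean error of 0.2 kcal/mol. At the saddle point, N5-N4: between 1.97 Å and 1.99 Å in eight of ten of the card's reactions, 1.98 Å by the card's estimate, 1.97 Å in the calculation. As judged by how far its bonds have changed, the saddle point is early.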